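Which of the two new bonds changes first in `[CH:7]#[N+:3][NH-:2].FC(F)(F)Oc1ccc([C:6]#[N:1])cc1>>FC(F)(F)Oc1ccc(-[c:6]2[nH:2][n:3][cH:7][n:1]2)cc1`? The step drawn here, read from left to right, is a 1,3-dipolar cycloaddition of a nitrile imine to a nitrile. Partner A is `[CH:7]#[N+:3][NH-:2]`, which bears N2, N3 and C7, and partner B is `[N:1]#[C:6]c1ccc(OC(F)(F)F)cc1`, which bears N1 and C6. Partner A is a chain of three heavy atoms: C7 carries one hydrogen and a triple bond to N3, N3 bears the formal positive charge, and N2 at the other end carries one hydrogen and the formal negative charge. Partner B offers the cyano group, with C6 triply bonded to N1, on a benzene ring that carries the trifluoromethoxy group at the para position. Two bonds form, C7-N1 and N2-C6, and they close a five-membered ring that holds C6, N2, N3, C7 and N1. In the product C6 bears the aryl ring and N2 keeps its hydrogen. No bond is drawn as breaking. The drawing leaves three things open: does the ring close in a single event or through an intermediate, how do the frontier orbitals of the partners pair up, and does charge pass from one partner to the other?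

The saddle point of this step has a single imaginary frequency of 373i cm-1. Its optimised structure shows lengths of 2.05 Å for C7-N1 and 2.40 Å for N2-C6 at the transition state. How is the motion of the imaginary mode shared out between the new bonds? Of the stretching of the two forming bonds in the imaginary mode, C7-N1 makes up 68%. How far has each bond come in electronic terms? The bond orders are of Wiberg's kind, in the IAO basis and the charges are IAO charges, at B3LYP-D3(BJ)/def2-SVP. The forming bonds appear as C7-N1 with a bond order of 0.31 at the transition state and N2-C6 with a bond order of 0.18. C7-N1 has made 23% of its change in bond order, and N2-C6 has made 14% of its change in bond order. And the bonds of the partners themselves? The same structure has N3-N2 with a bond order of 1.45, C7-N3 with a bond order of 2.08 and N1-C6 with a bond order of 2.59. To return to the opening question, along the path C7-N1 changes before N2-C6. Along the path the bonds change in one stage, and the saddle point is early.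

Take the orbitals next. The gap from the HOMO of partner A to the LUMO of partner B at B3LYP-D3(BJ)/def2-SVP, 4.7 eV, is smaller than the gap from the HOMO of partner B to the LUMO of partner A at B3LYP-D3(BJ)/def2-SVP, 6.8 eV. How much charge has passed between the partners at the saddle point? The calculation assigns a net charge of 0.00 e on partner A at the transition state and a net charge of 0.00 e on partner B at the transition state.

That leaves the height of the step and its end. Energies are given in electronic energy at ωB97M-V/def2-TZVP//B3LYP-D3(BJ)/def2-SVP in the gas phase, unless something else is named, and a barrier is counted from the complex of the two partners. The calculation gives a barrier of 15.3 kcal/mol in electronic energy above the complex of the two partners at ωB97M-V/def2-TZVP//B3LYP-D3(BJ)/def2-SVP in the gas phase. For the whole step it finds a reaction energy of -78.3 kcal/mol in electronic energy between the minima at the two ends of the path at ωB97M-V/def2-TZVP//B3LYP-D3(BJ)/def2-SVP in the gas phase.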